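Let us read the reactant off the board, `C[NH:6][C@H:2](C#N)CO`. C2 is the stereogenic carbon, and it carries four things: the hydrogen H2, a cyano group, a hydroxymethyl group and the amine nitrogen N6. N6 in turn carries a methyl group and a hydrogen of its own. On the product side we have `C[NH2+:6][C-:2](C#N)CO`, where N6 holds two hydrogens and a formal positive charge, and C2 holds a formal negative charge right beside it. Two bonds change. C2-H2 breaks. N6-H2 forms. C2 and N6 are directly bonded, so H2, C2 and N6 make a ring of three atoms at the transition state.

What would one expect from the structures alone? The forecaster reasoned that the cyano group on C2 would take up the developing negative charge and ease the loss of H2. It thought the hydroxymethyl group would add only an inductive pull, and that the methyl group would make N6 a somewhat better acceptor for the proton. The forecaster argued that a charge-separated product without any surrounding medium would lie high above the neutral amine, and that the barrier should exceed that gap by the cost of the three-centre bridge. The forecaster inferred from the high-lying product that the transition state would be late. It reasoned that the bond from carbon to hydrogen would therefore change before the bond from nitrogen to hydrogen. The forecaster pictured a single continuous stage, since it thought the hydrogen could not detach and re-attach as separate events in so tight a shift.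

Now we walk the path, and we fix our conventions as we start: the level is B3LYP-D3(BJ)/def2-SVP in the gas phase and the energies are given in electronic energy, unless something else is named; a barrier is counted from the minimum at the reactant end of the path; bond orders are Wiberg bond orders in the IAO basis.

We look at H2 where it bridges the two heavy atoms. The calculation gives a point in the middle of the walk: 51% into the stretch of the path in which the bonds change, the electronic energy at B3LYP-D3(BJ)/def2-SVP in the gas phase stands at 60.7 kcal/mol above the minimum at the reactant end of the path; N6-H2 is 1.22 Å long (bond order 0.43), C2-H2 is 1.34 Å long (0.42). Where is the top of the hill? The calculation says that the transition state comes at 56% of the stretch of the path in which the bonds change. On its position: the blind forecast that the transition state would be late does not hold: judged by how far the bond changes have come, the transition state is central.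

How high is that top? The calculation gives a barrier of 61.1 kcal/mol in electronic energy above the minimum at the reactant end of the path at B3LYP-D3(BJ)/def2-SVP in the gas phase. Single points on the same geometries give a barrier of 64.1 kcal/mol in electronic energy above the minimum at the reactant end of the path at ωB97M-V/def2-TZVP//B3LYP-D3(BJ)/def2-SVP in the gas phase. On the height: the blind forecast of 50.0 kcal/mol for the barrier in electronic energy above the minimum at the reactant end of the path at B3LYP-D3(BJ)/def2-SVP in the gas phase came out 11.1 kcal/mol too low.

Next we ask how the two bonds share the work. For the bond to carbon, the calculation finds that C2-H2 reaches half of its change at 48% of the stretch of the path in which the bonds change. For the bond to nitrogen, N6-H2 reaches half of its change at 53% of that stretch. On the sequence: the blind forecast that C2-H2 would change before N6-H2 along the path stays open: the calculation does not settle it.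

We go on toward the product end and look at where H2 sits once it is close to N6. There the calculation shows that 91% into the stretch of the path in which the bonds change, the electronic energy at B3LYP-D3(BJ)/def2-SVP in the gas phase stands at 50.5 kcal/mol above the minimum at the reactant end of the path; N6-H2 is 1.04 Å long (bond order 0.79), C2-H2 is 1.65 Å long (0.07).

One question is left on the board, the shape of the whole walk from the amine to the charge-separated product. On that, the blind forecast that the path would run in one stage holds: the path runs in one stage.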